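At the reactant end of the path two separate molecules are present, and the step as drawn is `C=C/[CH:9]=[N+:8](/C)[CH2-:5].C[Se][CH:2]=[CH2:3]>>C=C[C@H:9]1[N:8](C)[CH2:5][CH2:3][C@@H:2]1[Se]C`. As drawn, from left to right, this step is a 1,3-dipolar cycloaddition of an azomethine ylide to an alkene. In the azomethine ylide, N8 carries a formal positive charge and a methyl group. It is bonded by a double bond to C9, which bears a vinyl group, and by a single bond to C5, a methylene end with a formal negative charge. In the alkene, C2 and C3 are joined by a double bond; C2 carries a selenium atom with a methyl group on it, and C3 is a terminal methylene. Two new bonds are needed. C9-C2 forms between the carbon with the vinyl group and the carbon with the selenium atom, and C5-C3 forms between the two methylene ends. C9-N8 drops to a single bond, and C2-C3 drops to a single bond. The drawn product carries a five-membered ring made up of N8, C5, C3, C2 and C9, with the vinyl group still on C9, the selenium atom still on C2 and the methyl group still on N8; the formal charges on N8 and C5 are gone.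

Three questions stand open. Where on the path does the transition state lie? How high is it? Do C9-C2 and C5-C3 change together or one after the other?

Unless something else is named, an energy here is an electronic energy at B3LYP-D3(BJ)/def2-SVP in the gas phase, and a barrier is counted from the complex of the two partners. By bond order is meant the Wiberg bond order in the IAO basis, by charge the IAO charge. The things to look at are the two distances that carry the new bonds, C9-C2 and C5-C3, with their bond orders. In the calculation, at 2% of the stretch of the path in which the bonds change the electronic energy at B3LYP-D3(BJ)/def2-SVP in the gas phase is 0.8 kcal/mol above the complex of the two partners, with C9-C2 at 2.80 Å (bond order 0.09), C5-C3 at 2.65 Å (0.13).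

The next place to look at is the top of the climb. The transition state comes at 26% of the stretch of the path in which the bonds change, and judged by how far the bond changes have come, the transition state is early. The climb comes out as a barrier in electronic energy above the complex of the two partners at B3LYP-D3(BJ)/def2-SVP in the gas phase that comes to 2.5 kcal/mol. Right beside it stands a barrier in electronic energy above the complex of the two partners at ωB97M-V/def2-TZVP//B3LYP-D3(BJ)/def2-SVP in the gas phase that comes to 3.6 kcal/mol.

What of the two new bonds along the stretch? C9-C2 reaches half of its change at 56% of the stretch of the path in which the bonds change, and C5-C3 reaches half of its change at 40% of that stretch. And how many stages does the path have? The path has a single stage.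

The same two distances and bond orders then deserve a second look, now close to the end of the stretch. There, at 98% of the stretch of the path in which the bonds change the electronic energy at B3LYP-D3(BJ)/def2-SVP in the gas phase is 41.5 kcal/mol below the complex of the two partners, with C9-C2 at 1.70 Å (bond order 0.89), C5-C3 at 1.56 Å (0.97). The point at 98% of that stretch is not the path's end: its energy stands 12.4 kcal/mol above the minimum at the product end of the path. The step has a reaction energy of -53.9 kcal/mol in electronic energy between the minima at the two ends of the path at B3LYP-D3(BJ)/def2-SVP in the gas phase. With the geometries unchanged, a better level, ωB97M-V/def2-TZVP, gives this step a reaction energy of -64.0 kcal/mol.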